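Question: in the step `C[Se@@:6](=[O:8])[C@H:3]1CC[CH2:1]1>>C[Se:6][OH:8].C1C[CH:1]=[CH:3]1`, which bonds have to be made and broken, and how high is its barrier?

The step drawn here, read from left to right, is a selenoxide syn elimination.

One bond has to be made, H1-O8, and two have to be broken, H1-C1 and C3-Se6; C1-C3 rises to a double bond, and Se6-O8 drops to a single bond. The left side holds one molecule, `C[Se@@](=O)C1CCC1`, and the right side holds two, `C[Se:6][OH:8]` and `[CH:1]1=[CH:3]CC1`. In the reactant, a four-membered carbon ring carries the selenium atom Se6 on its ring carbon C3. Se6 has three partners as drawn: C3, a methyl group and the oxygen O8, which is drawn with a double bond. The drawing fixes the configuration at Se6. Besides Se6, C3 bears one hydrogen and two ring neighbours, C1 and an unlabelled methylene carbon. C1 is itself a methylene carbon: it holds H1 and another hydrogen, and its remaining ring neighbour is a second unlabelled methylene carbon. Those two unlabelled carbons and the methyl group on selenium take part in none of the bond changes. Read along the drawn bonds, the atoms that matter run O8, Se6, C3, C1, H1, an open chain whose two ends are the partners of the new bond. On the right, the selenium product has Se6 bearing the methyl group and O8, and O8 now bears the former H1. The carbon product keeps its four-membered ring, which now contains a double bond between C1 and C3, and each of these two atoms bears one hydrogen.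

Counted from the reactant at its lowest located minimum; in this class one molecule passes through the saddle point; all at B3LYP-D3(BJ)/def2-SVP in the gas phase, the geometries and harmonic frequencies too.

Added here is the change in zero-point energy, the energy that a molecule's vibrations keep even at absolute zero.

The barrier goes from 22.4 kcal/mol in electronic energy to 18.5 kcal/mol with zero-point energy: by -3.9 kcal/mol.

In the 69 reactions counted for this class the median correction is -3.6 kcal/mol, four in five from -3.9 kcal/mol to -3.3 kcal/mol.

What to try on a further reaction of the class: take off 3.6 kcal/mol, allow a margin of 0.3 kcal/mol; at least four cases in five stayed inside that.

For this reaction the median correction gives 18.8 kcal/mol, the computed barrier 18.5 kcal/mol: a gap of 0.3 kcal/mol, inside the margin.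

How often such an estimate holds was counted on some computed cases of the class; for further cases it may hold less often.

With the geometries unchanged, a better level, ωB97M-V/def2-TZVP, gives this step an electronic barrier of 30.1 kcal/mol.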